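A: Start with the groups on the reacting atoms, as drawn: `c1ccccc1-c1nc(cc(n1)-c1ccc(cc1)OCC#C)-c1ccc(OC[C:1]#[CH:3])cc1.c1(F)ccc(cc1)C[N:2]=[N+:9]=[N-:7]>>c1ccccc1-c1nc(cc(n1)-c1ccc(cc1)OCC#C)-c1ccc(OC[c:1]2[n:7][n:9][n:2]([cH:3]2)Cc2ccc(cc2)F)cc1`. C3 is the terminal alkyne carbon and carries one hydrogen. C1 carries the methylene of the ether arm, whose oxygen sits on a benzene ring attached to the pyrimidine. N2 carries the methylene of the fluorobenzyl group, and N7 is the terminal azide nitrogen. The other propargyl ether arm of the substrate is unchanged in the product.

B: Which bonds have to form?

A: C3-N2 and C1-N7 form. The product holds a five-membered triazole ring. The drawing shows a cycloaddition of an azide to a terminal alkyne that gives the 1,4-triazole.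

B: What would one expect for the barrier from the structures?

A: The forecaster was given the structures, the bonds that change, the method and the questions, and no number. The forecaster judged the alkyne to be essentially unactivated. The forecaster thought the pyrimidine core too remote to influence the reacting atoms. The fluorobenzyl group should behave like a simple alkyl group. The forecaster reasoned that the barrier should resemble that of a parent alkyl azide with a simple alkyne. It reasoned that the azide had to bend and the alkyne had to distort before much bonding was repaid. It thought that contacts between the large aromatic substrate and the azide would be partly lost at the transition state, which would add to the barrier.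

B: And the two forming bonds?

A: It reasoned that C3 carried no substituent and that N2 was the more nucleophilic end, so it expected C3-N2 to be the shorter forming bond. It expected C1-N7 to be longer because of the oxymethylene group next to C1.

B: What does the saddle point look like in the calculation?

A: C3-N2 in the transition state, 2.11 Å, is shorter than C1-N7, 2.19 Å. The blind guess of 2.12 Å for C3-N2 at the saddle point was 0.01 Å too long. The forecast of 2.27 Å for C1-N7 lay 0.08 Å too long. GFN2-xTB yielded charges and Wiberg bond orders. The forming bonds show a bond order of 0.26 for C3-N2 in the transition structure and a bond order of 0.25 for C1-N7.

B: And the bonds inside the two partners?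

A: The alkyne shows a bond order of 2.59 for C3-C1. The azide shows a bond order of 1.46 for N2-N9 and a bond order of 2.10 for N9-N7.

B: What about the finished ring?

A: The ring carries C3-N2 at 1.35 Å at the product end of the path and a C1-N7 distance of 1.36 Å at the end of the path.

B: How high is the barrier?

A: Geometries and energies come from the neural network potential OrbMol v2. The potential stands in for ωB97M-V/def2-TZVPD. Energies and geometries both include a correction from a small network trained on like steps at the potential's target DFT level. The scale is gas-phase electronic energy, from the two partners' complex. This step has a barrier that comes to 21.2 kcal/mol. The blind guess of 22.0 kcal/mol for the barrier lay 0.8 kcal/mol too high. The start is one located arrangement of the partners, in one conformer, which need not be the lowest.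

B: And the energy of the product side?

A: The calculation returns a -74.7 kcal/mol reaction energy, from one end of the path to the other.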